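`c1coc(/[CH:4]=[CH:1]/[CH:2]=[CH2:3])c1.C1COC([CH:8]=[O:7])O1`

One group differs between these two reactions, and I start there. C4 carries a 2-furyl group in `C=C/C=C/c1ccco1` and a methyl group in `C=C/C=C/C`. The 2-furyl group is a five-membered ring with one oxygen in it, joined through a ring carbon. The methyl group is a single carbon. Both dienes meet one molecule, `O=CC1OCCO1`, at its carbon-oxygen double bond.

I write out the 2-furyl case with its labels: `c1coc(/[CH:4]=[CH:1]/[CH:2]=[CH2:3])c1.C1COC([CH:8]=[O:7])O1>>c1coc([C@@H:4]2[CH:1]=[CH:2][CH2:3][C@@H:8](C3OCCO3)[O:7]2)c1`. Two new bonds stand in it: C3-C8 forms, and C4-O7 forms. C2-C1 rises to a double bond. C1-C4 drops to a single bond. C2-C3 drops to a single bond. C8-O7 drops to a single bond. The product ring holds C4, C1, C2, C3, C8 and O7, six atoms, and the methyl case closes its ring through those labels too, in `C[C@H:4]1[CH:1]=[CH:2][CH2:3][C@H:8](C2OCCO2)[O:7]1`. C8 keeps its own five-membered ring with two oxygens in both products.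

So the change sits directly on a reacting atom: C4 gains a bond to O7 while it holds the group. C3, at the other end of the diene, carries hydrogens alone.

What happens to the barrier when 2-furyl gives way to methyl? Does the bond at C4 respond, or the one at C3? What charge does C4 carry on the way? Where does each reaction end? I take these one at a time.

The barrier comes first. What follows is electronic energy at ωB97M-V/def2-TZVP on geometries from B3LYP-D3(BJ)/def2-SVP in the gas phase, with each barrier counted from the separated molecules, wherever nothing else is named. Across the pair, from the 2-furyl member to the methyl member the barrier in electronic energy above the separated molecules at ωB97M-V/def2-TZVP//B3LYP-D3(BJ)/def2-SVP in the gas phase goes down by 1.2 kcal/mol, from 17.8 kcal/mol to 16.6 kcal/mol.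

Now the two transition states. Each is exo, with the reacting atoms in a ring of six atoms. Bond orders are Wiberg bond orders in the IAO basis and charges are IAO charges, at B3LYP-D3(BJ)/def2-SVP. The bond at the changed carbon is C4-O7, and its counterpart is C3-C8. Which of them has come further in each member? At the transition state of the 2-furyl member, C3-C8 is further along than C4-O7. Turning to the methyl case, C3-C8 is further along than C4-O7 at the transition state of the methyl member. And where on the path do these saddle points stand? The transition state is early in both members.

I set the two members side by side at the reacting atoms. The two members are about the same in the share of its change in bond order that C3-C8 has made, the share of its change in bond order that C4-O7 has made, the charge on C3, the charge on C8 and the charge on O7, all at the transition state. Now C4 itself, the carbon with the group on it. The charge on C4 at the transition state of the methyl member, 0.03 e, is more positive than that at the transition state of the 2-furyl member, -0.02 e.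

Where does each reaction end? The reaction energy in electronic energy between the separate, relaxed molecules of the two sides at ωB97M-V/def2-TZVP//B3LYP-D3(BJ)/def2-SVP in the gas phase for the 2-furyl member, -29.2 kcal/mol, is higher than that for the methyl member, -32.7 kcal/mol.

One last look at the two barriers. The barrier in electronic energy above the separated molecules at B3LYP-D3(BJ)/def2-SVP in the gas phase for the 2-furyl member, 11.4 kcal/mol, and that for the methyl member, 10.6 kcal/mol, are about the same.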